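Which bonds have to be made and broken in `Clc1cccc([N:1]=[N+:7]=[N-:3])c1.CO/[CH:6]=[CH:4]/C#N>>CO[C@@H:6]1[N:3]=[N:7][N:1](c2cccc(Cl)c2)[C@H:4]1C#N`? Two bonds form: N1-C4 joins the nitrogen bearing the aryl ring to the carbon bearing the cyano group, and N3-C6 joins the terminal nitrogen to the carbon bearing the methoxy group. N1, N7 and N3 make an unbranched chain in the azide, and that chain stays whole in the product. Its two ends, N1 and N3, are the atoms that take up the two alkene carbons. No bond in the drawing is cut altogether. N1-N7 drops to a single bond, and C4-C6 drops to a single bond. The product holds a five-membered ring of N1, N7, N3, C6 and C4.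

The step drawn here, read from left to right, is a 1,3-dipolar cycloaddition of an azide to an alkene.

How high is the saddle point on the way to this ring? And is its height one number, or several? Before trusting any barrier for this step, a careful reader wants four things pinned down: what kind of energy is quoted, from which zero it is counted, with what method, and in what medium. Unless the sentence names something else, read every energy as electronic energy at ωB97M-V/def2-TZVP on geometries from B3LYP-D3(BJ)/def2-SVP in the gas phase and every barrier as measured from the separated molecules. For the height itself, the calculation arrives at a barrier of 25.5 kcal/mol in electronic energy above the separated molecules at ωB97M-V/def2-TZVP//B3LYP-D3(BJ)/def2-SVP in the gas phase.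

What becomes of that figure when the geometries stay put and only the method of the energy changes? With the saddle point and the minima on both sides kept as optimised at B3LYP-D3(BJ)/def2-SVP, the barrier in electronic energy above the separated molecules in the gas phase comes to 19.8 kcal/mol at B3LYP-D3(BJ)/def2-SVP, 18.0 kcal/mol at B3LYP-D3(BJ)/6-31G(d), 24.8 kcal/mol at ωB97X-D/6-311+G(d,p), 24.4 kcal/mol at ωB97X-D/def2-SVP and 25.5 kcal/mol at ωB97M-V/def2-TZVP. How large is each departure from the level that produced the geometries? That has to be asked one level at a time. Set against B3LYP-D3(BJ)/def2-SVP, B3LYP-D3(BJ)/6-31G(d)//B3LYP-D3(BJ)/def2-SVP lowers the barrier, counted from the separated molecules, by 1.8 kcal/mol; both barriers are in electronic energy in the gas phase. Next in line, set against B3LYP-D3(BJ)/def2-SVP, ωB97X-D/6-311+G(d,p)//B3LYP-D3(BJ)/def2-SVP raises the barrier, counted from the separated molecules, by 5.0 kcal/mol; both barriers are in electronic energy in the gas phase. The remaining comparison runs the same way: set against B3LYP-D3(BJ)/def2-SVP, ωB97X-D/def2-SVP//B3LYP-D3(BJ)/def2-SVP raises the barrier, counted from the separated molecules, by 4.6 kcal/mol; both barriers are in electronic energy in the gas phase.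

One thing is still open: where does the step lead once the ring has closed? The step has a reaction energy that comes to -9.2 kcal/mol in electronic energy between the minima at the two ends of the path at B3LYP-D3(BJ)/def2-SVP in the gas phase. The path also shows a reaction energy that comes to -16.1 kcal/mol in electronic energy between the minima at the two ends of the path at ωB97M-V/def2-TZVP//B3LYP-D3(BJ)/def2-SVP in the gas phase.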